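How high is the barrier for this step? I turn to the drawing. `[Pd+:1](<-[OH:6][B-:4]([c:5]1ccc(cc1)F)(O)O)([c:3]1c(nn2c(nc(C)nc12)CCC)-c1ccccc1)<-[P:2](c1ccccc1)(c1ccccc1)c1ccccc1>>[Pd:1]([c:3]1c2n(nc1-c1ccccc1)c(nc(n2)C)CCC)([c:5]1ccc(F)cc1)(<-[OH:6][B:4](O)O)<-[P:2](c1ccccc1)(c1ccccc1)c1ccccc1` What happens here is a transmetalation from a bound boronate. I want numbers for it, and I take them from a single origin. The source of energies and structures is OrbMol v2, a neural network potential. I begin with palladium. Pd1 holds C3, P2 and O6, and the drawing gives it a positive charge. C3 belongs to a fused ring system, a five-membered ring sharing an edge with a six-membered ring. A phenyl group sits beside C3 on the five-membered ring, and the six-membered ring carries a methyl group and a propyl group. The phosphine is triphenylphosphine, bound through P2. Now boron. B4 holds C5, O6 and a pair of hydroxy groups, and it carries a negative charge. O6 bridges Pd1 and B4. C5 heads a fluorophenyl ring, and that ring is the traveller. The bond Pd1-C5 is completed, and C5-B4 is lost. At the finish, the drawing puts C3 and C5 together on Pd1, and uncharged B4 still holds O6 and its hydroxy groups.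

The drawing leaves questions open. Where does C5 sit before anything happens? C5 already touches Pd1 at the start, though the drawing shows no bond between the two. How far does it travel toward the metal? Pd1-C5 measures 2.15 Å at the top, against 2.30 Å at the outset and 2.03 Å at the finish. How much of its tie to boron has gone at the top? C5-B4 is 1.66 Å at the outset and 2.00 Å at the top. What happens along the oxygen bridge? B4-O6 passes from 1.55 Å at the outset to 1.47 Å at the top and to 1.40 Å at the finish. At the outset Pd1-O6 is 2.11 Å, at the top 2.14 Å. What shape does the metal take at the top? At the top the four atoms on Pd1 pair off, C5 across from P2 and O6 across from C3. At the outset the angle C5-Pd1-O6 is 71°, at the top 81°, at the finish 90°. And the phosphine? Pd1-P2 goes from 2.24 Å at the outset to 2.29 Å at the top and to 2.36 Å at the finish.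

I pause over the level of my numbers. The potential mimics ωB97M-V in def2-TZVPD. Now the energies. Gas-phase electronic energy is meant, counted from the starting form. The step takes a climb of 12.1 kcal/mol to the saddle point. One initial conformer underlies the barrier. And where does the step end up? The end lies at -0.6 kcal/mol against the start, which counts as level. This is one step of the cycle, from a complex taken as formed.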